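Two bonds have to break in `FC(F)(F)[C:1]1=[C:6](c2ccc(Br)cc2)[C@H:7]2CC[C@@H:5]1[C:9]2=[O:3]>>[O+:3]#[C-:9].FC(F)(F)[C:1]1=[CH:5]CC[CH:7]=[C:6]1c1ccc(Br)cc1`: C7-C9 and C5-C9, the two links that tie the carbonyl carbon C9 into the molecule, and no bond between atoms that were apart has to be made. The starting material is a ketone built on a six-membered carbon ring. C9 joins C5 to C7 across that ring and carries O3 as its carbonyl oxygen. C5 and C7 each bear one hydrogen, and two methylene groups in a row link them along one path round the ring. Along the other path stand C1 and C6, joined by a double bond: C1, next to C5, bears a trifluoromethyl group, and C6, next to C7, bears a phenyl ring with bromine at its para position. C9 leaves with O3 as carbon monoxide, and C9-O3 rises to a triple bond, with a formal positive charge on O3 and a negative one on C9. In the ring left behind, C7-C6 and C1-C5 each rise to a double bond and C6-C1 drops to a single bond. C5 and C7 now each carry their hydrogen on a double-bond carbon, and the two new double bonds make up a diene. The numbers of 53 reactions of our own computing, each, as drawn, a cheletropic loss of carbon monoxide from a cyclic ketone to a diene, stand together on a card (a summary in numbers, counted over reactions of one class) of this reaction's class; these reactions all start from a norborn-2-en-7-one with hydrogen or a methoxy, methoxycarbonyl, methyl, phenyl or trifluoromethyl group on a double-bond carbon of the ring; they have 14 to 20 non-hydrogen atoms in all. From one of the card's reactions to the next the group on the other double-bond carbon changes. The level is ωB97M-V/def2-TZVP//B3LYP-D3(BJ)/def2-SVP in the gas phase, the energies are electronic, and a barrier counts from the minimum at the reactant end of the path. The card's barriers: median 37.9 kcal/mol; eight in ten from 36.0 kcal/mol to 39.9 kcal/mol. The card's test on itself: each member is left out in turn and given the median of the others; the mean absolute error is 1.2 kcal/mol, and 81% of the estimates lie within two kcal/mol. For this reaction the estimate, the median of the other members, is 37.9 kcal/mol. 37.9 kcal/mol is the barrier from this reaction's own calculation. Held against the range that eight in ten of the card's barriers fill, this barrier lies inside it. The estimate came out exactly right, to the tenth; the card's mean error is 1.2 kcal/mol. The two breaking bonds go by length on the card: the shorter of each reaction with the shorter ones, the longer with the longer; at the saddle point, for the shorter breaking bond (C7-C9 here) the card's middle eight tenths run from 2.03 Å to 2.10 Å, the card's estimate is 2.07 Å, the calculated length 2.08 Å; for the longer breaking bond (C5-C9 here) the card's middle eight tenths run from 2.11 Å to 2.23 Å, the card's estimate is 2.14 Å, the calculated length 2.12 Å.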